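`Fc1cccc(/[CH:6]=[S+:8]/[O-:5])c1.FC(F)(F)[C:3]#[CH:1]>>Fc1cccc([C@@H:6]2[S:8][O:5][CH:1]=[C:3]2C(F)(F)F)c1`

`CC(C)/[CH:6]=[S+:8]/[O-:5].FC(F)(F)[C:3]#[CH:1]>>CC(C)[C@H:6]1[S:8][O:5][CH:1]=[C:3]1C(F)(F)F`

The two reactions drawn here belong to one class: read from left to right, each is a 1,3-dipolar cycloaddition of a sulfine (a thiocarbonyl oxide) to an alkyne.

The single change between the two structures is the group on C6: the 3-fluorophenyl member has a 3-fluorophenyl group there, and the isopropyl member has an isopropyl group. This group is bonded directly to a reacting atom, with nothing in between. Everything else in the two drawings is the same. Each sulfine is a chain of three atoms, C6, S8 and O5, with a double bond between C6 and S8, a positive charge on S8 and a negative charge on O5. C6 also carries one hydrogen. The alkyne partner is the same molecule in both members: a triple bond between C3 and C1, with a trifluoromethyl group on C3 and a hydrogen on C1.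

In both members two new bonds form, C6-C3 and O5-C1. C6-S8 drops to a single bond, and C3-C1 is a double bond in the product. Every atom of both partners stays in the product. That product is a ring of five atoms, running C6, S8, O5, C1, C3 and back to C6, with no formal charges. C6 is now a saturated ring carbon holding its hydrogen and the changed group, and the trifluoromethyl group sits on the neighbouring ring atom C3.

The barriers are told in electronic energy, in the gas phase; at 1.0 kcal/mol or less a gap counts as too close to call; the energies at both levels rest on the geometries optimised at B3LYP-D3(BJ)/def2-SVP; the zero of both barriers is the separated molecules.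

At M06-2X/def2-TZVP one finds a barrier of 15.8 kcal/mol for the 3-fluorophenyl member and of 16.5 kcal/mol for the isopropyl member; the gap, 0.7 kcal/mol, is too close to call.

The 3-fluorophenyl member's barrier stands at 14.8 kcal/mol and the isopropyl member's at 16.2 kcal/mol at ωB97M-V/def2-TZVP: the two lie 1.4 kcal/mol apart, and the 3-fluorophenyl member has the lower barrier.

The change from M06-2X/def2-TZVP to ωB97M-V/def2-TZVP moves the 3-fluorophenyl member's barrier by -1.0 kcal/mol and the isopropyl member's by -0.3 kcal/mol; the isopropyl member's barrier less the 3-fluorophenyl member's makes a gap of +0.7 kcal/mol before the change and of +1.4 kcal/mol after, a move of 0.7 kcal/mol.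

Taking the counted pairs of the class together, 566 pairs of 461 reactions, the sizes of the moves have these medians: 0.6 kcal/mol for a barrier, 0.2 kcal/mol for a gap; for eight of ten gaps the move is 0.5 kcal/mol or less; the order that is called at M06-2X/def2-TZVP, in 259 pairs, stands at ωB97M-V/def2-TZVP in 251, is turned round in none and is too close to call in 8; this pair is one of those counted.

If a further pair of this class is in question, the gap at M06-2X/def2-TZVP carries over to ωB97M-V/def2-TZVP as it is, within 0.5 kcal/mol in eight cases of ten; against a gap's 0.2 kcal/mol, a barrier's own median move is 0.6 kcal/mol: twice as much or more; what is counted is how the change of level carries through a pair, not the error of either level.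

With 0.7 kcal/mol, the move of this pair's gap lies beyond the 0.5 kcal/mol that eight of ten keep; at M06-2X/def2-TZVP the two are too close to call; at ωB97M-V/def2-TZVP the 3-fluorophenyl member has the lower barrier.

How often such an estimate holds was counted on some computed cases of the class; for further cases it may hold less often.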